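`Clc1ccc(/[CH:5]=[S+:6]/[O-:2])cc1.FC(F)(F)[C:8]#[CH:7]>>FC(F)(F)[C:8]1=[CH:7][C@H:5](c2ccc(Cl)cc2)[S:6][O:2]1`

`Clc1ccc(/[CH:5]=[S+:6]/[O-:2])cc1.CC[C:8]#[CH:7]>>CC[C:8]1=[CH:7][C@@H:5](c2ccc(Cl)cc2)[S:6][O:2]1`

The two reactions shown share their class: either one, taken from left to right as drawn, is a 1,3-dipolar cycloaddition of a sulfine (a thiocarbonyl oxide) to an alkyne.

One group separates the two reactions: the alkyne carbon C8 carries a trifluoromethyl group in the trifluoromethyl member and an ethyl group in the ethyl member. In each reaction the left-hand side holds two separate molecules, the sulfine and a terminal alkyne. In the sulfine, C5 carries a hydrogen and a chlorophenyl ring and is double-bonded to S6, which bears O2; S6 is drawn with a positive formal charge and O2 with a negative one. In the alkyne, the hydrogen-bearing C7 is triple-bonded to C8. The right-hand side holds one uncharged molecule with a five-membered ring of C5, S6, O2, C8 and C7. In both members, two bonds are new on this side: C5-C7 joins the sulfine carbon to the hydrogen-bearing alkyne carbon, and O2-C8 joins the sulfine oxygen to the alkyne carbon that carries the changed group. C5-S6 drops to a single bond. C7-C8 is a triple bond on the left-hand side and a double bond on the right-hand side. The changed group stands directly on C8 on both sides, and C8 is an atom whose bonds change. In the trifluoromethyl member, C8 is bonded to a carbon bearing three fluorines; in the ethyl member, it is bonded to a methylene carbon bearing a methyl group.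

One definition serves both members: right-hand side less left-hand side, taken between the separate, relaxed molecules of the two sides; two reaction energies within 1.0 kcal/mol of each other are too close to call; otherwise the more negative one is named as the lower; the structures of reactants and products were optimised once, at B3LYP-D3(BJ)/def2-SVP, and their harmonic frequencies come from that level too; the reaction energies compared come from the single level B3LYP-D3(BJ)/def2-SVP, for the gas phase; in the free energies the temperature is 298.15 K and each molecule is an ideal gas at 1 atm; both reactions join two molecules into one; the entropy lost with the free motion of two molecules enters only the free energy, with a plus sign.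

For the reaction energy in electronic energy the calculation returns -65.6 kcal/mol for the trifluoromethyl member and -63.3 kcal/mol for the ethyl member: the trifluoromethyl member is lower in reaction energy by 2.3 kcal/mol.

Taken in free energy, the reaction energy is -49.0 kcal/mol in the trifluoromethyl member's case and -46.2 kcal/mol in the ethyl member's; the two differ by 2.8 kcal/mol, with the trifluoromethyl member the lower.

The ethyl member's reaction energy less the trifluoromethyl member's equals the energy of an exchange on paper, in which the ethyl member's reaction runs forwards and the trifluoromethyl member's backwards.

The step from electronic energy to free energy changes the reaction energy of the trifluoromethyl member by +16.6 kcal/mol and that of the ethyl member by +17.1 kcal/mol; the difference was +2.3 kcal/mol and becomes +2.8 kcal/mol: a change of 0.5 kcal/mol.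

In this class, where 566 pairs of 461 reactions are counted, the median sizes are 17.2 kcal/mol for the shift of a reaction energy and 0.6 kcal/mol for the change of a difference; in eight pairs out of ten the change stays at 1.0 kcal/mol or less; ranking is possible in electronic energy for 435 pairs: in free energy the ranking comes out the same in 403, opposite in none, too close to call in 32; that count includes this pair.

If the pair is a new one of this class, the difference in free energy can be put equal to the one in electronic energy, a rule that is off by 1.0 kcal/mol or less eight times out of ten; in 403 of the 435 ranked pairs the lower member stays the same; one reaction energy alone shifts by 17.2 kcal/mol in the median, at least double the 0.6 kcal/mol of a difference; the 1.0 kcal/mol reflects how the differences scatter, not how accurate the harmonic treatment is.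

This pair's own difference changes by 0.5 kcal/mol between the two settings, within the rule's 1.0 kcal/mol; the ranking is the same both times: the trifluoromethyl member lies lower in electronic energy and in free energy.

How often such an estimate holds was counted on some computed cases of the class; for further cases it may hold less often.

Oxidised sulfur needs a larger basis than def2-SVP. With the geometries unchanged, a better level, ωB97M-V/def2-TZVP, gives electronic reaction energies of -56.2 kcal/mol for the trifluoromethyl member and -53.9 kcal/mol for the ethyl member.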